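`N[C:7](O)=[CH2:4].C[CH2:6][CH2:9]N`

Look at the ring of atoms in which the bonds change. At the saddle point the reacting atoms form a ring of six: C7, C4, H9, C9, C6 and H6. You can trace it yourself in the labelled reaction, `N[C:7](O)=[CH2:4].C[CH2:6][CH2:9]N>>C/[CH:6]=[CH:9]/N.N[CH:7](O)[CH3:4]`.

What does each molecule bring? The alkene `[CH2:4]=[C:7](N)O` has a double bond between C7, the carbon that bears the amino and hydroxyl groups, and the methylene end C4. The amine `C[CH2:6][CH2:9]N` offers two neighbouring carbons, C6 and C9, each with a hydrogen to hand over. C7-H6 forms and C4-H9 forms. H6-C6 breaks and H9-C9 breaks. C9-C6 rises to a double bond, and C7-C4 drops to a single bond. So two hydrogens cross from one molecule to the other, and you end with `C/C=C/N` and `CC(N)O`.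

At which level was this saddle point located? The saddle point and the minima on both sides were optimised at B3LYP-D3(BJ)/def2-SVP in the gas phase, and every other level here is a single point on those structures. A word on convention: unless something else is named, an energy here is an electronic energy at B3LYP-D3(BJ)/def2-SVP in the gas phase, and a barrier is counted from the separated molecules.

Now the open questions. How high is the barrier for this double hydrogen transfer? And how far does the number depend on the level that you name beside it?

Take the shifts before the barriers. Begin with the dispersion term: at B3LYP-D3(BJ)/def2-SVP, in electronic energy, the D3(BJ) dispersion term lowers the barrier, counted from the separated molecules, by 6.1 kcal/mol. What happens when you go to the next level on the same structures? In the calculation, set against B3LYP-D3(BJ)/def2-SVP, M06-2X/def2-TZVP//B3LYP-D3(BJ)/def2-SVP raises the barrier, counted from the separated molecules, by 10.0 kcal/mol, both in electronic energy in the gas phase. And for the remaining level, set against B3LYP-D3(BJ)/def2-SVP, ωB97M-V/def2-TZVP//B3LYP-D3(BJ)/def2-SVP raises the barrier, counted from the separated molecules, by 10.2 kcal/mol, both in electronic energy in the gas phase.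

With the shifts in hand you can read the barriers themselves: the barrier in electronic energy above the separated molecules in the gas phase, always with the saddle point and the minima on both sides as optimised at B3LYP-D3(BJ)/def2-SVP, comes to 51.1 kcal/mol at B3LYP-D3(BJ)/def2-SVP, 57.2 kcal/mol at B3LYP/def2-SVP, 61.1 kcal/mol at M06-2X/def2-TZVP and 61.3 kcal/mol at ωB97M-V/def2-TZVP.

What of the two sides of the reaction? At the level of the geometries the calculation finds a reaction energy in electronic energy between the separate, relaxed molecules of the two sides at B3LYP-D3(BJ)/def2-SVP in the gas phase that comes to 0.1 kcal/mol. The single points begin with a reaction energy in electronic energy between the separate, relaxed molecules of the two sides at B3LYP/def2-SVP//B3LYP-D3(BJ)/def2-SVP in the gas phase that comes to 0.0 kcal/mol. Next comes a reaction energy in electronic energy between the separate, relaxed molecules of the two sides at M06-2X/def2-TZVP//B3LYP-D3(BJ)/def2-SVP in the gas phase that comes to 0.1 kcal/mol. The series closes with a reaction energy in electronic energy between the separate, relaxed molecules of the two sides at ωB97M-V/def2-TZVP//B3LYP-D3(BJ)/def2-SVP in the gas phase that comes to 0.4 kcal/mol.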